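A benzene ring and an indole are joined by a single bond in `N(C(c1c[cH:1][c:8]2[c:9](-[c:6]3[cH:2]ccc(F)[c:4]3[F:10])[cH:3]n(c2c1)C)=O)S(=O)(C)=O`, molecule A. The junction runs from C6 of the benzene ring to C9 of the five-membered ring of the indole. C6 is bonded to C2 and C4 within its ring, and C9 is bonded to C3 and C8 within its ring. The benzene ring carries fluorine atoms on adjacent carbons. The indole nitrogen bears a methyl group and is bonded to C3. The benzene half of the indole carries a carbonyl group whose nitrogen is attached to a sulfonyl group, and that sulfur holds a methyl group.

A benzene ring and a pyridone ring are joined by a single bond in `c1c(cc(C)nc1)Oc1c[c:16]([c:11](-[c:18]2[cH:17]cn(CCCC)c(=O)[c:14]2C#N)[cH:12]c1)[F:13]`, molecule B. Here C11 of the benzene ring is bonded to C18 of the pyridone, C11 is bonded to C12 and C16, and C18 is bonded to C14 and C17. The pyridone nitrogen bears a butyl chain, and the carbonyl carbon of that six-membered ring is bonded to C14. The benzene ring carries a fluorine atom and, opposite C11, an ether oxygen leading to a pyridine ring, which has a methyl group on a carbon beside its nitrogen.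

The moving parts share a frame: C6-C9 and C11-C18 each link a fluorinated benzene ring to a ring containing nitrogen. They part at that nitrogen ring, which is five-membered and fused in molecule A, but six-membered, unfused and carbonyl-bearing in molecule B.

The step, each time, is the passage of two linked aromatic rings through one plane. Start and end carry identical connections, with every bond kept. Behind both energies and geometries stands the neural network potential OrbMol v2. Of the four atoms beside the axis of molecule A, C2 bears a hydrogen, C4 bears a fluorine, C3 bears a hydrogen and C8 belongs to a fused ring. At the transition state C4 of molecule A faces C3 and C2 faces C8. The twist of one ring against the other of molecule A is about 35° before the turn, 0° in the transition structure and about 35° after the turn. At the saddle point the dihedral angle C4-C6-C9-C8 of molecule A comes to 180°. On the edge where C4 of molecule A faces C3, the closest contact at the transition state is F10···H3 at 2.14 Å. H1 sits on the carbon bonded to C8 in the benzene half of the indole. At the saddle point, where C2 of molecule A meets C8, H2···H1 is down to 1.83 Å. Before the turn the angle C2-C6-C9 of molecule A is 121°, at the saddle point 123°, after the turn 122°. C6-C9 of molecule A is 1.47 Å at all three points. The potential stands in for ωB97M-V/def2-TZVPD. Of the four atoms beside the axis of molecule B, C14 bears a cyano group, C17 bears a hydrogen, C16 bears a fluorine and C12 bears a hydrogen. In the flat form of molecule B C16 lines up with C17, and C12 with C14. The twist of one ring against the other of molecule B reads 0° in the transition structure, against about 50° before the turn and about 50° after the turn. Where C16 of molecule B passes C17, F13···H17 closes to 1.96 Å in the transition structure.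

Gas-phase electronic energy is meant, measured from the first minimum. The turn costs a climb of 2.3 kcal/mol to the saddle point for molecule A and a 7.5 kcal/mol barrier for molecule B. A single starting conformer stands behind each barrier. The end minus the start of molecule A is 0.1 kcal/mol, too little to call one the lower. End minus start of molecule B comes to 0.4 kcal/mol, and the two count as level. The barrier of molecule B is 5.2 kcal/mol higher than that of molecule A. The sulfonyl chain of molecule A, and the butyl chain and pyridine ring of molecule B, stand apart from each axis. These are different molecules, so a gap in barrier need not come from the axis alone. Each figure here belongs to the one path drawn for its molecule. A single way over the top was computed per molecule, and more may exist.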